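Which bonds change in `CC(C)[C:5](=O)[C@:6]1(C)[CH:4]=[CH:8][CH:1]=[CH:7]1>>CC(C)[C:5](=O)[C@H:4]1[C:6](C)=[CH:7][CH:1]=[CH:8]1`, and what barrier does this step have?

The bond to be made is C5-C4, and the bond to be broken is C5-C6. As drawn, from left to right, this step is a [1,5]-sigmatropic shift of an acyl group around a cyclopentadiene ring.

The reactant is a ketone built on a ring of five carbons, which run C6, C4, C8, C1 and C7 around the ring. C6 is the one saturated ring carbon. It bears no hydrogen; its two substituents are a methyl group and the acyl group, and despite the stereo mark in the drawing it is not a stereocentre, as its two ring branches are identical. C4, C8, C1 and C7 each bear one hydrogen. The ring holds two carbon-carbon double bonds, C4-C8 and C1-C7, joined through the single bond C8-C1. The acyl group consists of the carbonyl carbon C5, its oxygen and an isopropyl group, and in the reactant C5 is attached to the ring at C6 alone. C4 and C7 are the two ring neighbours of C6.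

C5-C6 breaks and C5-C4 forms in the same step. C4-C8 drops to a single bond, and C1-C7 drops to a single bond. C6-C7 rises to a double bond, and C8-C1 rises to a double bond. Reactant and product are isomers: all five ring carbons stay in the ring, the methyl group stays on C6, C5 keeps its oxygen and its isopropyl group, and C4 keeps its hydrogen.

The product, `C[C:6]1=[CH:7][CH:1]=[CH:8][C@H:4]1[C:5](=O)C(C)C`, has the new diene C6-C7 and C8-C1. Its saturated ring carbon and stereocentre is C4, which bears one hydrogen and the acyl group, and C6 is now a doubly bonded ring carbon that bears the methyl group.

In this class one molecule passes through the saddle point; level, geometries and harmonic frequencies: B3LYP-D3(BJ)/def2-SVP; an ideal gas, 298.15 K, 1 atm; barriers count from the reactant at its lowest located minimum. The Gibbs free energy of activation is the electronic barrier plus the changes in zero-point energy and thermal enthalpy, plus the entropy term, which is minus the temperature times the change in entropy. In electronic energy 18.4 kcal/mol, in free energy 18.4 kcal/mol: this reaction's correction comes to 0.0 kcal/mol. Four in five of 145 counted reactions of the class show a correction from -1.4 kcal/mol to +0.1 kcal/mol, median -0.6 kcal/mol; here it lies inside that range. What to try on a further reaction of the class: take off 0.6 kcal/mol, allow a margin of 0.8 kcal/mol; at least four cases in five stayed inside that. 18.4 kcal/mol less 0.6 kcal/mol leaves 17.8 kcal/mol; computed: 18.4 kcal/mol; the gap, 0.6 kcal/mol, lies inside the margin.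

How often such an estimate holds was counted on some computed cases of the class; for further cases it may hold less often.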